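A: Start with what the forecaster could see: the two drawn structures, `C=[CH:5][C:9](=[O:8])/[CH:2]=[CH:6]/N` and `C=C[C@H](N)C=C=O`, the list of bonds that change, and the method. It saw no energy, no length and no bond order.

B: And what do the drawings alone say?

A: The vinyl carbon C5 sits on the carbonyl carbon C9 in the reactant and on the amino-bearing carbon C6 in the product. C9-C5 breaks and C6-C5 forms. Both bonds share C5, so one carbon group moves across the chain of C9, C2 and C6, and a ketene end is left at C9 and O8.

B: How did the forecaster get from there to a barrier?

A: The forecaster reasoned that a shift of this kind across a three-atom framework should be electronically disfavoured. It thought that splitting off the vinyl group as an anion or as a radical would be costly either way. The forecaster argued that the amino group could steady positive character at C6, and that the oxygen could take up negative character. It expected this polar help to take something off the barrier of a plain hydrocarbon shift.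

B: And the place of the transition state?

A: The forecaster judged that the product should lie above the reactant, since conjugation would be given up and a ketone would become a ketene. It inferred that the transition state should therefore be displaced toward the product. The forming bond was expected to be the shorter of the two.

B: Then the geometry. What does the saddle point look like?

A: Four of the five labelled atoms, C5, C9, C2 and C6, form a ring there, with O8 outside it. The new bond ends as C6-C5 at 1.51 Å at the product end of the path, and the optimised saddle point has C6-C5 at 1.99 Å at the transition state. On that distance, the forecast of 2.02 Å for C6-C5 was 0.03 Å too long, which counts as a hit.

B: The bond that breaks?

A: It starts as C9-C5 at 1.50 Å at the reactant end of the path. In the computed structure one finds C9-C5 at 1.81 Å at the transition state. The forecast of 2.20 Å for C9-C5 was 0.39 Å too long.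

B: Lengths are one measure. How far have the bonds come in bond order?

A: A word on definitions: bond orders are Wiberg bond orders in the IAO basis and charges are IAO charges, at B3LYP-D3(BJ)/def2-SVP. By that count C6-C5 stands at 46% of its change in bond order at the transition state, and C9-C5 stands at 44% of its change in bond order. The rest of the chain shows C9-C2 with a bond order of 1.50 and C2-C6 with a bond order of 1.07.

B: The average?

A: Across the pair, the two forming and breaking bonds have made 45% of their change in bond order on average. Concerning the position on the path, the blind forecast that the transition state would be late does not hold: the transition state is central.

B: Is there any stop on the way?

A: According to the calculation, the path runs in one stage.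

B: Now the energies. On what footing?

A: For everything that comes now, the level is ωB97M-V/def2-TZVP//B3LYP-D3(BJ)/def2-SVP in the gas phase and the energies are given in electronic energy, unless something else is named; a barrier is counted from the minimum at the reactant end of the path. The two ends are separated by a reaction energy in electronic energy between the minima at the two ends of the path at ωB97M-V/def2-TZVP//B3LYP-D3(BJ)/def2-SVP in the gas phase that comes to 12.6 kcal/mol.

B: And the height of the saddle point?

A: One functional yields a 67.8 kcal/mol barrier in electronic energy above the minimum at the reactant end of the path at M06-2X/def2-TZVP//B3LYP-D3(BJ)/def2-SVP in the gas phase. The reference method gives a 67.1 kcal/mol barrier in electronic energy above the minimum at the reactant end of the path at ωB97M-V/def2-TZVP//B3LYP-D3(BJ)/def2-SVP in the gas phase. Against this value, the blind forecast of 47.0 kcal/mol for the barrier in electronic energy above the minimum at the reactant end of the path at ωB97M-V/def2-TZVP//B3LYP-D3(BJ)/def2-SVP in the gas phase was 20.1 kcal/mol too low.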